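The question is how high the barrier of the step `C[B:2](C)[CH2:1][C:7](C1CCCC1)=[O:4]>>C[B:2](C)[O:4][C:7](C1CCCC1)=[CH2:1]` lies and what its transition state looks like. On seeing these structures the forecaster thought that boron would trade its bond to carbon for a stronger bond to oxygen. As drawn, from left to right, this step is a 1,3-shift of boron from carbon to oxygen in an alpha-boryl ketone.

The drawings fix the bookkeeping. In the reactant B2 carries two methyl groups and is bonded to the methylene carbon C1. C1 is bonded to the carbonyl carbon C7, and C7 bears the cyclopentyl group and the carbonyl oxygen O4. Boron and oxygen stand at the two ends of the chain B2, C1, C7, O4, so the boryl group must cross from one end to the other. B2-O4 forms and B2-C1 breaks, while C7-O4 drops to a single bond and C1-C7 rises to a double bond. The two methyl groups stay on B2, and the cyclopentyl group stays on C7.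

The forecaster reasoned that the oxygen lone pairs would stabilise the empty orbital of boron in the product. It reasoned that this same empty orbital could already reach the carbonyl oxygen in the reactant. The forecaster expected the carbon-boron bond to be weakened by the adjacent carbonyl. The forecaster assumed that the cyclopentyl group would be a spectator. The forecaster concluded that the barrier should be moderate. The forecaster reasoned that a strongly exothermic step should have a transition state resembling the reactant, and it concluded that the position would be early. At that transition state the forecaster expected B2-C1 to be clearly stretched. B2-O4 should be partly formed at that point and should still be longer than in the product.

The drawings alone go no further, and the calculation takes over here. What follows is electronic energy at ωB97M-V/def2-TZVP on geometries from B3LYP-D3(BJ)/def2-SVP in the gas phase wherever nothing else is named, with each barrier counted from the minimum at the reactant end of the path. The path has a saddle point with a single imaginary frequency of 396i cm-1, and the path runs in one stage. For the balance of the whole step, the calculation gives a -16.3 kcal/mol reaction energy in electronic energy between the minima at the two ends of the path at ωB97M-V/def2-TZVP//B3LYP-D3(BJ)/def2-SVP in the gas phase. The height of the pass comes out as a 9.1 kcal/mol barrier in electronic energy above the minimum at the reactant end of the path at ωB97M-V/def2-TZVP//B3LYP-D3(BJ)/def2-SVP in the gas phase. The blind forecast of 24.0 kcal/mol for the barrier in electronic energy above the minimum at the reactant end of the path at ωB97M-V/def2-TZVP//B3LYP-D3(BJ)/def2-SVP in the gas phase lies 14.9 kcal/mol over the calculated value.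

The geometry of the two bonds at boron is the next matter. On the carbon side the reactant has B2-C1 measuring 1.60 Å at the reactant end of the path, and the transition state has B2-C1 measuring 1.91 Å at the transition state. The forecast of 2.00 Å for B2-C1 is 0.09 Å longer than the calculated value and counts as a hit. On the oxygen side the product has B2-O4 measuring 1.37 Å at the product end of the path, and the transition state has B2-O4 measuring 1.56 Å at the transition state. The forecast of 1.75 Å for B2-O4 is 0.19 Å longer than the calculated value.

The electronic description of the saddle point comes next. The charges are IAO charges and the bond orders are of Wiberg's kind, in the IAO basis, at B3LYP-D3(BJ)/def2-SVP. Boron carries a charge of 0.36 e on B2 at the reactant end of the path and then a charge of 0.33 e on B2 at the transition state. Oxygen carries a charge of -0.42 e on O4 at the reactant end of the path and then a charge of -0.36 e on O4 at the transition state. Around boron the optimised structure shows B2-O4 with a bond order of 0.73 and B2-C1 with a bond order of 0.52. Along the skeleton it shows C1-C7 with a bond order of 1.34 and C7-O4 with a bond order of 1.32. For the motion that carries the molecule across the pass, of the stretching of the two forming and breaking bonds in the imaginary mode, B2-C1 makes up 85%.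

The remaining matter is the position of the saddle point on the path. B2-O4 stands at 59% of its change in bond order at the transition state, and B2-C1 stands at 46% of its change in bond order. The two forming and breaking bonds have made 52% of their change in bond order on average. The blind forecast that the transition state would be early does not hold: the saddle point is central.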